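In `C=CC[N+:3](=[CH2:7])[O-:4].CCO[C:6]#[CH:1]>>C=CC[N:3]1[CH2:7][C:6](OCC)=[CH:1][O:4]1`, the two bonds to be made are C7-C6 and O4-C1, and no bond has to be broken outright. As drawn, from left to right, this step is a 1,3-dipolar cycloaddition of a nitrone to an alkyne.

The first reactant is the nitrone. Its nitrogen, N3, carries a formal positive charge and has three neighbours: the allyl group through a single bond, the methylene carbon C7 through a double bond, and O4 through a single bond. O4 carries the formal negative charge and has no other neighbour. The second reactant is a terminal alkyne, with C6 and C1 joined by the triple bond. C6 bears an ethoxy group through that group's oxygen, and C1 bears one hydrogen.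

The new partners are fixed by the labels. C7, the methylene end of the nitrone, binds C6, the alkyne carbon with the ethoxy group. O4, the oxygen end, binds C1, the alkyne carbon with the hydrogen. C7-N3 drops to a single bond, and C6-C1 drops to a double bond. N3-O4 is drawn as a single bond on both sides of the arrow. The allyl group and the ethyl part of the ethoxy group stand outside the reacting atoms, and their drawn bonds are the same on both sides. At the saddle point, the reacting atoms C7, C6, C1, O4 and N3 form a ring of five atoms.

What is new in the product is a neutral ring of five atoms, closed by the two new bonds, with a carbon-carbon double bond between C6 and C1 and no formal charge on N3 or O4.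

Counted from the separated molecules; in this class two molecules meet at the saddle point; all at B3LYP-D3(BJ)/def2-SVP, geometries and harmonic frequencies too, as ideal gases at 298.15 K and 1 atm each. Added here are the changes in zero-point energy and thermal enthalpy and the entropy term, which is minus the temperature times the change in entropy. In electronic energy 8.4 kcal/mol, in free energy 21.7 kcal/mol: this reaction's correction comes to +13.3 kcal/mol. The entropy term alone comes to +12.8 kcal/mol: at the saddle point two molecules move as one unit, and free motion has turned into vibration. Four in five of 201 counted reactions of the class show a correction from +12.0 kcal/mol to +14.2 kcal/mol, median +13.1 kcal/mol; here it lies inside that range. A margin of 1.1 kcal/mol around the electronic barrier plus 13.1 kcal/mol took in at least four in five of these reactions: keep it for a further reaction. 8.4 kcal/mol plus 13.1 kcal/mol makes 21.5 kcal/mol; computed: 21.7 kcal/mol; the gap, 0.2 kcal/mol, lies inside the margin.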